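The bonds to make and break, named by their atom labels, are read from the reaction as drawn: `O=[C:1]1[C@@H:7]2[CH:6]=[C:8](c3ccccc3)[C@H:5]([O:4]1)[C:2](C(F)(F)F)=[CH:9]2>>O=[C:1]=[O:4].FC(F)(F)[c:2]1[cH:5][c:8](-c2ccccc2)[cH:6][cH:7][cH:9]1`. The step drawn here, read from left to right, is a retro-Diels-Alder loss of carbon dioxide from the bicyclic adduct of a 2-pyrone and an alkyne.

Two bonds break, C7-C1 and C5-O4, and no pair of atoms that stand apart in the reactant is joined in the products. The reactant is one molecule: a six-membered carbon ring spanned by a bridge of one carbon and one oxygen. That bridge is a cyclic ester, with C1 carrying the carbonyl oxygen and bonded to O4. It ends at C7 and C5, each of which bears one hydrogen and is a stereocentre as drawn. C7 is bonded to C1, C6 and C9, while C5 is bonded to O4, C8 and C2. The carbon ring holds two double bonds, C6-C8 and C9-C2. C8 carries a phenyl group, C2 carries a trifluoromethyl group, and C6 and C9 bear one hydrogen each.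

The product side has two molecules. One is carbon dioxide, made up of C1, O4 and the carbonyl oxygen, and in it O4-C1 rises to a double bond. The other is a benzene ring built from the six carbons of the reactant's ring, with the trifluoromethyl group on C2, the phenyl group on C8, and C5 with its hydrogen between them. C7-C6, C7-C9, C8-C5 and C5-C2, drawn as single bonds in the reactant, gain double-bond character as bonds of this benzene ring. The two drawn double bonds become ring bonds of the benzene as well. C7 and C5 are no longer stereocentres in the product.

The comparison is of electronic energies in the gas phase; the geometries come from B3LYP-D3(BJ)/def2-SVP and stay the same at both levels; a reaction energy is the difference between the separate, relaxed molecules of the two sides. This step's reaction energy is -46.3 kcal/mol at M06-2X/def2-TZVP and -43.6 kcal/mol at ωB97M-V/def2-TZVP; the shift is +2.7 kcal/mol. Within the class, over 367 counted steps, the median shift is +2.7 kcal/mol, with eight of ten between +2.4 kcal/mol and +3.2 kcal/mol; this step is among those counted and lies inside that span. Given a further step of the class, add 2.7 kcal/mol to the value at M06-2X/def2-TZVP, and the result estimates that step's reaction energy at ωB97M-V/def2-TZVP, usually to within 0.5 kcal/mol, that span's farthest reach from its median; it is the shift's spread that the margin measures: how near either level comes to the true value is another matter. Worked on this step, -46.3 kcal/mol plus 2.7 kcal/mol makes -43.6 kcal/mol: the value at ωB97M-V/def2-TZVP, to the tenth.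

How often such an estimate holds was counted on some computed cases of the class; for further cases it may hold less often.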